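Look at the two structures with me, the way the forecaster did. The forecaster thought at once of a ring closure. In the reactant `[H]/[N:6]=[N:2]/[C:8](C)=[C:3]=O` a chain runs N6, N2, C8, C3, with a hydrogen on N6, a methyl group on C8 and an oxygen doubly bonded to C3. In the product `C[C:8]1=[N:2][NH:6][C:3]1=O` that chain is a ring of four atoms. What has to happen? A new bond N6-C3 forms. As drawn, C8-C3 drops to a single bond, C8-N2 rises to a double bond, and N2-N6 drops to a single bond. The methyl group and the oxygen stay where they are.

How did the reasoning go from there? The forecaster pictured the lone pair on N6 attacking the carbon C3. It reasoned that C3 would be strongly electrophilic, and that an orbital on C3 would point toward N6 once the chain had folded. To the forecaster this should keep the barrier from being enormous. Against that, the forecaster argued that the lone pair on N6 would have to be lined up and that the diazene unit would have to twist before N6 could reach. It thought that the small ring with two nitrogens and a carbonyl group would be a poor reward. The methyl group was expected to change nothing in the picture. The forecaster concluded that the barrier should be the usual one for closures of this family onto a ketene. It reasoned further that a thermodynamically unexciting product should put the transition state roughly midway, with the new bond expected to be still long but clearly engaged.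

Now to the calculation, geometry before energy. The reacting atoms form a ring of four atoms at the saddle point, and the path has a single stage. The vibrational analysis shows a single imaginary frequency of 485i cm-1. How long is the new bond there? The optimised saddle point has N6-C3 at 1.94 Å at the transition state, and the closed ring has N6-C3 at 1.43 Å at the product end of the path. On that distance, the blind forecast of 1.95 Å for N6-C3 at the transition state was 0.01 Å too long, which counts as a hit.

Next you want to know how the bonding is shared out along the chain. A word on definitions: charges are IAO charges and bond orders are Wiberg bond orders in the IAO basis, at B3LYP-D3(BJ)/def2-SVP. The saddle point shows N6-C3 with a bond order of 0.48 at the transition state and C8-C3 with a bond order of 1.21. Beside them stand C8-N2 with a bond order of 1.38 and N2-N6 with a bond order of 1.48. And the charges on the two atoms that join? The carbon carries 0.45 e on C3 at the reactant end of the path and 0.42 e on C3 at the transition state. The nitrogen carries -0.34 e on N6 at the reactant end of the path and -0.34 e on N6 at the transition state. How far along is the new bond? By bond order, N6-C3 stands at 42% of its change in bond order. The blind forecast that the transition state would be central holds: this is a central transition state.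

That leaves the energies, and you need the convention for them: barriers are counted from the minimum at the reactant end of the path; unless something else is named they are given in electronic energy, in the gas phase, at ωB97M-V/def2-TZVP//B3LYP-D3(BJ)/def2-SVP. From one end of the path to the other, the closure comes with a reaction energy of -8.5 kcal/mol in electronic energy between the minima at the two ends of the path at ωB97M-V/def2-TZVP//B3LYP-D3(BJ)/def2-SVP in the gas phase. How high is the climb? The geometry level itself yields a 12.1 kcal/mol barrier in electronic energy above the minimum at the reactant end of the path at B3LYP-D3(BJ)/def2-SVP in the gas phase. A second functional on the same structures returns a 15.8 kcal/mol barrier in electronic energy above the minimum at the reactant end of the path at M06-2X/def2-TZVP//B3LYP-D3(BJ)/def2-SVP in the gas phase. The reference functional puts the saddle point at a 13.8 kcal/mol barrier in electronic energy above the minimum at the reactant end of the path at ωB97M-V/def2-TZVP//B3LYP-D3(BJ)/def2-SVP in the gas phase. Against this number, the blind forecast of 32.0 kcal/mol for the barrier in electronic energy above the minimum at the reactant end of the path at ωB97M-V/def2-TZVP//B3LYP-D3(BJ)/def2-SVP in the gas phase was 18.2 kcal/mol too high.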